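Start with what you can read off the drawing: `F[C:7][F:4].COC(=O)OC(C)(C)[C:2]#[CH:9]>>COC(=O)OC(C)(C)[C:2]1=[CH:9][C@@:7]1(F)[F:4]`. Which groups sit at the reacting atoms? C7 is the carbene carbon, and it carries two fluorines, one of them labelled F4. Facing it you have a terminal alkyne. C9 bears a hydrogen, and C2 bears a carbon with two methyl groups and an oxygen. That oxygen belongs to a methyl carbonate group, so it links through a carbonyl carbon to a methoxy group. As drawn, from left to right, this step is an addition of a singlet carbene to an alkyne (a cyclopropene forms).

Which bonds change, then? You draw C7-C9 as a new bond and C7-C2 as a new bond, so the carbene carbon is joined to both alkyne carbons. The triple bond C9-C2 of the alkyne becomes a double bond. And what is new in the product? You now have a ring of three carbons, and C7 is its saturated corner, bearing two ring bonds and two fluorines.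

On geometries from B3LYP-D3(BJ)/def2-SVP throughout: electronic energies in the gas phase, with barriers from the separated molecules. At B3LYP-D3(BJ)/def2-SVP this step's barrier is 3.6 kcal/mol, at B3LYP-D3(BJ)/def2-TZVP 7.6 kcal/mol: a move by +4.0 kcal/mol. Among the 82 steps of its class computed alike the median move is +2.9 kcal/mol; between +2.0 kcal/mol and +3.5 kcal/mol lie eight of ten: this step lies over the upper end of that span. For a next step computed alike expect the barrier at B3LYP-D3(BJ)/def2-TZVP within 0.9 kcal/mol of its barrier at B3LYP-D3(BJ)/def2-SVP plus the class's median: the sum lay that near in eight of ten or more of the steps counted. This step's own barriers, 3.6 kcal/mol at B3LYP-D3(BJ)/def2-SVP and 7.6 kcal/mol at B3LYP-D3(BJ)/def2-TZVP, differ by 4.0 kcal/mol; the sum with the median, 6.5 kcal/mol, is 1.1 kcal/mol off, outside the allowance. The 82 steps counted include this step.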